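Which bonds change when a pyrone meets a substituted alkene, and how high is the barrier of that step? In the pyrone `O=c1o[cH:4][cH:8][cH:2][cH:1]1`, C1 stands next to the ring carbonyl carbon and C4 next to the ring oxygen, and each of the two carries one hydrogen; in the alkene `COC(=O)[C:6](CO)=[CH2:9]`, C6 bears a methyl ester group and a hydroxymethyl group, and C9 is an unsubstituted methylene end. The step as drawn is `O=c1o[cH:4][cH:8][cH:2][cH:1]1.COC(=O)[C:6](CO)=[CH2:9]>>COC(=O)[C@:6]1(CO)[C@H:1]2C(=O)O[C@H:4]([CH:8]=[CH:2]2)[CH2:9]1`. The step drawn here, read from left to right, is a Diels-Alder reaction of a 2-pyrone with an alkene.

Two bonds form. C1-C6 links two carbons that each bear a carbonyl carbon, and C4-C9 links the oxygen-bearing ring carbon to the methylene end. With the pyrone drawn in alternating bonds, C1-C2 and C8-C4 are the double bonds of the diene, and each drops to a single bond. C2-C8, the single bond between them, rises to a double bond. In the alkene, C6-C9 drops to a single bond. The product is a bicyclic lactone: new in it is the six-membered carbocycle of C1, C2, C8, C4, C9 and C6, and the carbonyl carbon and ring oxygen now bridge C1 and C4. C1 and C4 are now saturated carbons, C6 is a quaternary carbon and C9 is a ring methylene.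

Both barriers count from the separated molecules, at B3LYP-D3(BJ)/def2-SVP in the gas phase, with geometries and harmonic frequencies of that level; in this class two molecules meet at the saddle point. At absolute zero the vibrations still hold energy, the zero-point energy; its change up to the saddle point corrects the electronic barrier. In electronic energy the barrier is 13.0 kcal/mol, with zero-point energy 14.3 kcal/mol: this step's correction comes to +1.3 kcal/mol. 180 steps counted for the class: a median correction of +1.5 kcal/mol, four in five between +1.3 kcal/mol and +1.7 kcal/mol; this step's correction lies at the lower end of that range. With 1.5 kcal/mol added, the electronic barrier met the barrier with zero-point energy within 0.2 kcal/mol in at least four of five counted steps; the same serves for a further step of the class. The rule's answer for this step is 14.5 kcal/mol, the calculated barrier 14.3 kcal/mol; they part by 0.2 kcal/mol: inside the margin.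

How often such an estimate holds was counted on some computed cases of the class; for further cases it may hold less often.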